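Bonds to make and break in `CC(=O)OC[S@:5]([CH2:1][CH:8]=[CH2:3])=[N:2]C(C)=O>>CC(=O)OC[S:5][N:2](C(C)=O)[CH2:3][CH:8]=[CH2:1]`: C3-N2 forms and C1-S5 breaks.

As drawn, from left to right, this step is a [2,3] rearrangement of an allyl sulfilimine to an N-allyl sulfenamide.

Left side, the sulfilimine. S5 carries three partners: an acetoxymethyl group through its methylene carbon, an allyl group through C1, and N2, drawn with a double bond. N2 also bears an acetyl group through its carbonyl carbon. S5 is drawn with a defined configuration, worth noting for later. In the allyl chain, C1 is the methylene carbon on sulfur, C8 is the inner carbon with one hydrogen, and C3 is the terminal methylene, double-bonded to C8.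

Right side, the sulfenamide. S5 has two neighbours, the methylene carbon of the acetoxymethyl group and N2, both through single bonds, and it carries no stereo mark. N2 has three single bonds: to S5, to the acetyl carbonyl carbon and to C3. C3-C8 drops to a single bond, and C8-C1 rises to a double bond. C3 is now a methylene carbon on nitrogen, and C1 is the terminal methylene of the alkene.

One set of geometries, optimised at B3LYP-D3(BJ)/def2-SVP, serves both levels; the energies are electronic, in the gas phase; reaction energies are differences between the reactant and the product, each at its lowest located minimum.

This step's reaction energy reads -26.0 kcal/mol at M06-2X/def2-TZVP and -24.9 kcal/mol at ωB97M-V/def2-TZVP; the shift is +1.1 kcal/mol.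

For this class (70 counted steps), shifts run from +0.4 kcal/mol to +1.8 kcal/mol in eight cases of ten, with a median of +1.2 kcal/mol; this step, one of those counted, lies inside that span.

On a further step of the class, its reaction energy at M06-2X/def2-TZVP plus 1.2 kcal/mol stands for the one at ωB97M-V/def2-TZVP, usually to within 0.8 kcal/mol, that span's farthest reach from its median; the margin is on the shift between the two levels alone, not on how accurate either level is; in this class the margin exceeds half of the median shift (0.8 kcal/mol against 1.2 kcal/mol): eight of ten counted steps shift the same way, by anything from +0.4 kcal/mol to +1.8 kcal/mol, so the rule gives the direction rather than the size.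

Worked on this step, -26.0 kcal/mol plus 1.2 kcal/mol makes -24.8 kcal/mol; the value computed at ωB97M-V/def2-TZVP is -24.9 kcal/mol, a gap of 0.1 kcal/mol, inside the margin; without the median shift the two values lie 1.1 kcal/mol apart.

How often such an estimate holds was counted on some computed cases of the class; for further cases it may hold less often.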